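`F[C:4]([CH:9]=[CH2:6])=[CH2:3].O=C/[CH:2]=[CH:5]/C(F)(F)F`

Start from the drawings. The diene `[CH2:6]=[CH:9][C:4](=[CH2:3])F` has a fluorine on C4, and its two ends are the methylene carbons C3 and C6, with C9 between C4 and C6. Its partner has an aldehyde group on C2 and the varied group on C5: trifluoromethyl in `O=C/[CH:2]=[CH:5]/C(F)(F)F`, methoxy in `CO/[CH:5]=[CH:2]/C=O`. C2 and C5 are the two carbons of the partner's double bond. Two bonds form, C6-C5 and C3-C2. C9-C4 rises to a double bond, while C4-C3, C6-C9 and C5-C2 drop to single bonds. The one change in the structures therefore sits directly on an atom that gains a bond, and the aldehyde group stands next to that atom in both reactions.

The forecaster reasoned that the oxygen lone pair on C5 would feed electron density through the double bond onto the carbonyl, and that this would blunt the pull of the aldehyde. The forecaster expected the trifluoromethyl group to add to that pull and to drop the empty orbital of the dienophile. The forecaster concluded that the trifluoromethyl member would have the lower barrier. It also guessed a size for the gap between the two members.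

For the energies, the level is ωB97M-V/def2-TZVP//B3LYP-D3(BJ)/def2-SVP in the gas phase and the energies are given in electronic energy, unless something else is named; a barrier is counted from the separated molecules. Each member's transition state is the exo one; the endo paths are not compared here. The blind forecast that the trifluoromethyl member would have the lower barrier holds: the barrier in electronic energy above the separated molecules at ωB97M-V/def2-TZVP//B3LYP-D3(BJ)/def2-SVP in the gas phase for the methoxy member, 26.0 kcal/mol, is higher than that for the trifluoromethyl member, 15.7 kcal/mol. On the size of the gap, the blind forecast of 5.0 kcal/mol for the gap by which the trifluoromethyl member would lie below the other, both barriers taken in electronic energy above the separated molecules at ωB97M-V/def2-TZVP//B3LYP-D3(BJ)/def2-SVP in the gas phase, came out 5.3 kcal/mol too small. Put as the effect of the one swap on C5, the barrier in electronic energy above the separated molecules at ωB97M-V/def2-TZVP//B3LYP-D3(BJ)/def2-SVP in the gas phase of the methoxy member lies 10.3 kcal/mol above that of the trifluoromethyl member.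

Now to the two transition states. Bond orders are Wiberg bond orders in the IAO basis, at B3LYP-D3(BJ)/def2-SVP. The bond to ask about is C6-C5, the one that ends on the carbon with the varied group. The share of its change in bond order that C6-C5 has made at the transition state of the methoxy member, 51%, is larger than that at the transition state of the trifluoromethyl member, 43%. Within each member the two forming bonds can be set against each other: at the transition state of the trifluoromethyl member, C6-C5 is further along than C3-C2, and C6-C5 is further along than C3-C2 at the transition state of the methoxy member. Then C3-C2, and how evenly the bonds change: the two members are about the same in the share of its change in bond order that C3-C2 has made and the synchronicity, all at the transition state. For the pair of forming bonds, the mean share of their change in bond order that the two forming bonds have made at the transition state of the methoxy member, 41%, is larger than that at the transition state of the trifluoromethyl member, 35%.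

At the end of the step stand `O=C[C@@H]1CC(F)=CC[C@H]1C(F)(F)F` and `CO[C@@H]1CC=C(F)C[C@H]1C=O`, and the reaction energy in electronic energy between the separate, relaxed molecules of the two sides at ωB97M-V/def2-TZVP//B3LYP-D3(BJ)/def2-SVP in the gas phase for the methoxy member, -38.0 kcal/mol, is higher than that for the trifluoromethyl member, -49.4 kcal/mol. One look back at the barriers, with the method that supplied the geometries: the barrier in electronic energy above the separated molecules at B3LYP-D3(BJ)/def2-SVP in the gas phase for the trifluoromethyl member, 8.2 kcal/mol, is lower than that for the methoxy member, 19.0 kcal/mol.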